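Here is today's reaction on the board, and I want you to read it with me: `c1ccc([N+:7](=[CH2:5])[O-:2])cc1.FC(F)(F)OC[C:3]#[CH:8]>>FC(F)(F)OC[C:3]1=[CH:8][CH2:5][N:7](c2ccccc2)[O:2]1`.

On seeing these structures the forecaster mistook the methylene carbon C5 for the more nucleophilic end of the dipole, which in a nitrone is the oxygen. It reasoned that the terminal alkyne carbon C8 was the more accessible and more electrophilic end of the triple bond.

As drawn, from left to right, this step is a 1,3-dipolar cycloaddition of a nitrone to an alkyne.

Partner A is `[CH2:5]=[N+:7]([O-:2])c1ccccc1`, which bears O2, C5 and N7, and partner B is `[CH:8]#[C:3]COC(F)(F)F`, which bears C3 and C8.

What can you read off the drawing for yourself? N7 carries the formal positive charge and the phenyl ring, and O2 carries the formal negative charge. C8 is the terminal carbon of the triple bond, and C3 carries the methylene group that leads on to the trifluoromethoxy group. Two bonds form, C5-C8 and O2-C3, so the product is a ring of five atoms: O2, C3, C8, C5 and N7. In the drawing C5-N7 drops to a single bond, and C8-C3 is a triple bond on the left and a double bond on the right.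

So what should the two forming bonds look like at the transition state? The forecaster reasoned that C5-C8 should be the more advanced of the pair. It judged that O2-C3 would trail because C3 carried the side chain. The forecaster concluded that the carbon-carbon distance should be the shorter one and the carbon-oxygen distance the longer one.

How high should the barrier be? The forecaster thought the trifluoromethoxy group would act as an inductive acceptor through the methylene spacer and would lower the alkyne orbitals slightly. It reasoned that this should help the reaction a little, but that the phenyl ring on N7 would stabilize the dipole and raise the barrier a little.

And what about the look of the transition state? The forecaster reasoned that trapping the alkyne into a ring should be strongly exothermic, and that both forming bonds should still be long at the saddle point. It concluded that the transition state should be early.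

Keep those ideas in mind, because now you get to see what the calculation holds. The path has a single stage.

Start with the distances, since you can picture those most easily. The optimised structure has C5-C8 measuring 2.17 Å at the transition state. The forecast of 2.20 Å for C5-C8 was 0.03 Å too long, which counts as a hit. On the carbon-oxygen side the calculation has O2-C3 measuring 2.24 Å. The forecast of 2.40 Å for O2-C3 was 0.16 Å too long.

Where do these two bonds end up? The path closes with C5-C8 measuring 1.50 Å at the product end of the path and O2-C3 measuring 1.36 Å.

Distances are one measure, and you will want a second one. By bond order is meant the Wiberg bond order in the IAO basis, by charge the IAO charge, at B3LYP-D3(BJ)/def2-SVP. The two forming bonds show C5-C8 with a bond order of 0.34 at the transition state and O2-C3 with a bond order of 0.24. The bonds that the partners bring with them carry C5-N7 with a bond order of 1.38, C8-C3 with a bond order of 2.52 and N7-O2 with a bond order of 1.24.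

How far along is that, then? C5-C8 has made 33% of its change in bond order, and O2-C3 has made 22% of its change in bond order. On average the two forming bonds stand at 27% of their change in bond order. The blind forecast that the transition state would be early holds: this is an early transition state.

Which way does charge move between the partners? Partner A has given up 0.03 e of charge at the transition state, and partner B has taken up 0.03 e of charge at the transition state. For the frontier orbitals the calculation has a gap of 6.2 eV from the HOMO of partner A to the LUMO of partner B at B3LYP-D3(BJ)/def2-SVP. The opposite pairing comes with a gap of 6.4 eV from the HOMO of partner B to the LUMO of partner A at B3LYP-D3(BJ)/def2-SVP.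

Now you are ready for the energies. Unless something else is named, barriers are counted from the complex of the two partners and given in electronic energy, in the gas phase, at ωB97M-V/def2-TZVP//B3LYP-D3(BJ)/def2-SVP. What does it cost to bring the partners into shape? It takes 8.7 kcal/mol of electronic energy to distort partner A into its transition-state shape at B3LYP-D3(BJ)/def2-SVP in the gas phase. Partner B needs 7.6 kcal/mol of electronic energy to distort partner B into its transition-state shape at B3LYP-D3(BJ)/def2-SVP in the gas phase. Against these two costs stands an electronic interaction energy of -15.2 kcal/mol between the two distorted partners at the transition state at B3LYP-D3(BJ)/def2-SVP in the gas phase.

What about the step from end to end? The path carries a reaction energy of -49.3 kcal/mol between the minima at the two ends of the path, in electronic energy at ωB97M-V/def2-TZVP//B3LYP-D3(BJ)/def2-SVP in the gas phase.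

That leaves the question you have been waiting for: how high is the climb? The calculation gives a barrier of 12.9 kcal/mol above the complex of the two partners, in electronic energy at ωB97M-V/def2-TZVP//B3LYP-D3(BJ)/def2-SVP in the gas phase. The blind forecast of 18.0 kcal/mol for the barrier in electronic energy above the complex of the two partners at ωB97M-V/def2-TZVP//B3LYP-D3(BJ)/def2-SVP in the gas phase was 5.1 kcal/mol too high.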